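The azide `C=C[N:4]=[N+:3]=[N-:5]` carries a vinyl group on N4, the nitrogen at one end of its chain of three nitrogen atoms. N3, in the middle of that chain, has the positive formal charge, and N5, at the other end, has the negative one. The alkyne `[CH:2]#[C:9]CC(F)F` carries a difluoroethyl group on C9, its inner carbon, and a hydrogen on C2, its terminal carbon. A methylene group joins C9 to the carbon that bears the two fluorine atoms.

What stands on each side of the step? With its labels, the step is drawn as `C=C[N:4]=[N+:3]=[N-:5].FC(F)C[C:9]#[CH:2]>>C=C[n:4]1[n:3][n:5][cH:2][c:9]1CC(F)F`. The step drawn here, read from left to right, is a 1,3-dipolar cycloaddition of an azide to an alkyne. The product `C=Cn1nncc1CC(F)F` is one molecule built from both partners, and it contains a five-membered ring of three nitrogen atoms and two carbon atoms.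

Which bonds are new? Two bonds form, N4-C9 and N5-C2, each joining an end of the azide chain to one carbon of the alkyne.

Which bonds are gone? No bond is drawn as breaking. C9-C2 is a triple bond in the alkyne, and in the product these two carbons are neighbours in the ring. The formal charges on N3 and N5 are gone as well, as the product is drawn with none.

Where do the groups stand in the product? The vinyl group and the difluoroethyl group sit on neighbouring ring atoms, N4 and C9.

The class is one in which two molecules become one; the two reaction energies told here are taken between the separate, relaxed molecules of the two sides, as the product side's energy less the reactant side's; a single level serves throughout, B3LYP-D3(BJ)/def2-SVP in the gas phase, for geometries and harmonic frequencies too. For this step the calculation gives a reaction energy of -72.4 kcal/mol in electronic energy and of -67.4 kcal/mol with zero-point energy: its correction is +5.0 kcal/mol. Every vibration keeps some energy even at absolute zero, its zero-point energy; one molecule made from two has more vibrations than the two had together. Taking every class together, over 22,029 computed steps in which two molecules become one, none larger than 28 non-hydrogen atoms, the median of the corrections is +4.5 kcal/mol and four in five fall between +3.4 kcal/mol and +5.6 kcal/mol; without a class to go by, the estimate is the electronic reaction energy plus 4.5 kcal/mol, give or take 1.1 kcal/mol. That count is mostly of cycloadditions, though, and a whole class of any kind can lie outside its margin. In this one class 427 steps are counted: median correction +4.9 kcal/mol, four fifths of them between +4.3 kcal/mol and +5.3 kcal/mol; this step lies inside that range. For a further step of the class: add 4.9 kcal/mol to its electronic reaction energy to obtain the one with zero-point energy; margin 0.6 kcal/mol, as far as that range reaches from the median; it is the correction's spread that the margin measures: how accurate the reaction energy is at this level is another matter. Here the rule by the count of molecules yields -67.9 kcal/mol and the calculation -67.4 kcal/mol: a gap of 0.5 kcal/mol, inside that rule's margin of 1.1 kcal/mol. With the class's median instead, -72.4 kcal/mol plus 4.9 kcal/mol makes -67.5 kcal/mol, 0.1 kcal/mol away from the computed -67.4 kcal/mol, inside the class's margin of 0.6 kcal/mol; the nearer estimate is the class's.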